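Question: for the ring closure `C=[C:1](/[CH:5]=[N:9]/C)[N:6](C)C>>C=[C:1]1[CH-:5][N:9](C)[N+:6]1(C)C`, how high is the barrier, and what does each choice of level do to that number?

Answer. The structures as drawn come first. In the reactant `C=[C:1](/[CH:5]=[N:9]/C)[N:6](C)C`, C1 carries three things: a terminal methylene group, the dimethylamino nitrogen N6, and the carbon C5. C5 bears one hydrogen and is drawn with a double bond to N9, and N9 bears one methyl group. N6 has two methyl groups of its own and is neutral. In the product `C=[C:1]1[CH-:5][N:9](C)[N+:6]1(C)C`, N6 and N9 are joined, so a ring has closed. As drawn, this ring has four members: C1, C5, N9 and N6. The exocyclic methylene group is still on C1. N6 now carries a formal positive charge, and C5 carries a formal negative charge. The bond N6-N9 forms, and C5-N9 drops to a single bond. No bond breaks in this step, and the methyl groups stay where they were.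

The saddle point and the minima on both sides of it were optimised once, and every other level takes over these structures unchanged. For the energies, the level is B3LYP-D3(BJ)/def2-SVP in the gas phase and the energies are given in electronic energy, unless something else is named; a barrier is counted from the minimum at the reactant end of the path.

Three questions are open. What does leaving out the dispersion correction do to the barrier? What does each of the two levels with the triple-zeta basis set do to it? And how high is the barrier at each level?

The shifts are taken in the order of the level names, beginning with the one that keeps the basis set of the optimisation. Here going from B3LYP-D3(BJ)/def2-SVP to B3LYP/def2-SVP//B3LYP-D3(BJ)/def2-SVP, in electronic energy in the gas phase, raises the barrier, counted from the minimum at the reactant end of the path, by 1.8 kcal/mol. Next comes a level that differs in two respects, and going from B3LYP-D3(BJ)/def2-SVP to M06-2X/def2-TZVP//B3LYP-D3(BJ)/def2-SVP, in electronic energy in the gas phase, moves the barrier, counted from the minimum at the reactant end of the path, by 0.5 kcal/mol, which counts as about the same. For the remaining level, going from B3LYP-D3(BJ)/def2-SVP to ωB97M-V/def2-TZVP//B3LYP-D3(BJ)/def2-SVP, in electronic energy in the gas phase, moves the barrier, counted from the minimum at the reactant end of the path, by 0.2 kcal/mol, which counts as about the same.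

Now the barriers themselves, in the same order: keeping the structures of the saddle point and of the minima on both sides as B3LYP-D3(BJ)/def2-SVP gave them, the barrier in electronic energy above the minimum at the reactant end of the path in the gas phase is 86.4 kcal/mol at B3LYP-D3(BJ)/def2-SVP, 88.2 kcal/mol at B3LYP/def2-SVP, 86.9 kcal/mol at M06-2X/def2-TZVP and 86.6 kcal/mol at ωB97M-V/def2-TZVP.

What remains is the energy of the charge-separated ring relative to the open reactant. The level of the optimisation yields a reaction energy of 80.6 kcal/mol in electronic energy between the minima at the two ends of the path at B3LYP-D3(BJ)/def2-SVP in the gas phase. The single point that omits the dispersion correction has a reaction energy of 82.8 kcal/mol in electronic energy between the minima at the two ends of the path at B3LYP/def2-SVP//B3LYP-D3(BJ)/def2-SVP in the gas phase. The third level in the series gives a reaction energy of 77.3 kcal/mol in electronic energy between the minima at the two ends of the path at M06-2X/def2-TZVP//B3LYP-D3(BJ)/def2-SVP in the gas phase. The series closes with a reaction energy of 77.7 kcal/mol in electronic energy between the minima at the two ends of the path at ωB97M-V/def2-TZVP//B3LYP-D3(BJ)/def2-SVP in the gas phase.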